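Which bonds have moved by the time the saddle point is reached: the two that must form, or the two that must break?

The step as drawn: `FC(F)(F)O[c:5]1nc[cH:6][n:7][n:1]1.Clc1ccc(C[C:8]#[CH:9])cc1>>FC(F)(F)O[c:5]1nc[cH:6][cH:9][c:8]1Cc1ccc(Cl)cc1.[N:7]#[N:1]`.

The step drawn here, read from left to right, is a Diels-Alder reaction of a triazine or pyridazine with an alkyne in which dinitrogen leaves in the same kinetic step. From the saddle point the path followed at this level leads down to the aromatic ring and dinitrogen and passes the bicyclic adduct's geometry without stopping at a minimum.

Partner A is `FC(F)(F)O[c:5]1nc[cH:6][n:7][n:1]1`, which bears N1, C5, C6 and N7, and partner B is `[CH:9]#[C:8]Cc1ccc(Cl)cc1`, which bears C8 and C9. Start with the drawing. Partner A is a six-membered ring with three nitrogens. C5 carries the trifluoromethoxy group and is bonded to N1, and C6 carries a hydrogen and is bonded to N7. N1 and N7 are neighbours in the ring. In partner B, C9 carries a hydrogen and C8 a methylene linked to a para-chlorophenyl ring. Two bonds form, C5-C8 and C6-C9, and two break, C5-N1 and N7-C6. N1 and N7 leave as dinitrogen, and the new six-membered ring keeps one nitrogen. C5-C8 joins the two carbons that carry substituents, and C6-C9 joins the two that carry hydrogens. Open questions: do the two new bonds come on at the same pace, and where do the ring bonds stand meanwhile?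

Geometry comes next. The optimised saddle point has lengths of 2.29 Å for C5-C8 and 2.05 Å for C6-C9 and 1.37 Å for C5-N1 and 1.39 Å for N7-C6 at the transition state. For comparison, the ring starts with C5-N1 at 1.33 Å at the reactant end of the path and N7-C6 at 1.33 Å. The new bonds finish with C5-C8 at 1.41 Å at the product end of the path and C6-C9 at 1.40 Å.

How far has each bond come? Here by bond order is meant the Wiberg bond order in the IAO basis, by charge the IAO charge, at B3LYP-D3(BJ)/def2-SVP. C5-C8 has made 22% of its change in bond order at the transition state, and C6-C9 has made 29% of its change in bond order. On the breaking side, C5-N1 has made 13% of its change in bond order, and N7-C6 has made 17% of its change in bond order. Along the path C5-C8 changes before C5-N1, and along the path N7-C6 lags behind C6-C9. Across all four, the four forming and breaking bonds have made 20% of their change in bond order on average at the transition state, and the saddle point is early. The path runs in two stages through a single transition state, with no minimum between them.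

What is moving at the saddle point itself? The motion across it has a single imaginary frequency of 526i cm-1. Of the stretching of the four forming and breaking bonds in the imaginary mode, C6-C9 makes up 58%, and of the stretching of the four forming and breaking bonds in the imaginary mode, C5-C8 makes up 39%.

Which partner gives electrons? In the calculation, partner B has given up 0.09 e of charge at the transition state, and partner A has taken up 0.09 e of charge at the transition state.

Now the energies: what follows is enthalpy at ωB97M-V/def2-TZVP on geometries from B3LYP-D3(BJ)/def2-SVP in the gas phase, with each barrier counted from the separated molecules, wherever nothing else is named. How high is the climb? It comes to a barrier of 22.7 kcal/mol at ωB97M-V/def2-TZVP//B3LYP-D3(BJ)/def2-SVP in the gas phase, in enthalpy, above the separated molecules.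

What does it cost, in electronic energy, to bend each partner into shape? Here the electronic distortion energy of partner A at B3LYP-D3(BJ)/def2-SVP in the gas phase, 24.3 kcal/mol, is larger than that of partner B, 13.6 kcal/mol. Counting the contact between them as well, the 24.3 kcal/mol of electronic energy to distort partner A, the 13.6 kcal/mol of electronic energy to distort partner B and the electronic interaction energy of -20.1 kcal/mol between them add up to the barrier of 17.8 kcal/mol in electronic energy above the separated molecules at B3LYP-D3(BJ)/def2-SVP in the gas phase.

Where does the step end? The calculation places the end of the step at a reaction energy of -102.0 kcal/mol at ωB97M-V/def2-TZVP//B3LYP-D3(BJ)/def2-SVP in the gas phase, in enthalpy, between the separate, relaxed molecules of the two sides.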